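Notes to self, starting with the substituents as drawn. In the nitrile sulfide `[S-:6][N+:4]#[C:5]c1ccc(Cl)cc1`, C5 carries a phenyl ring, and that ring has a chlorine para to C5. C5 is triple-bonded to N4, which has the formal plus charge. S6 is attached to N4, has the formal minus charge, and carries no substituent. So the reacting part is a three-atom chain, with the chlorophenyl group on its carbon end and a bare sulfur on its other end.

The partner is propyne, `[CH:9]#[C:7]C`. Its triple bond runs between C7 and C9. C7 is the internal carbon and carries the methyl group; C9 is the terminal carbon and carries one hydrogen.

The whole reaction as drawn: `Clc1ccc([C:5]#[N+:4][S-:6])cc1.C[C:7]#[CH:9]>>C[c:7]1[c:5](-c2ccc(Cl)cc2)[n:4][s:6][cH:9]1`. C5-C7 forms as a new bond, joining the carbon with the chlorophenyl group to the carbon with the methyl group. S6-C9 forms as a new bond, joining the sulfur to the terminal alkyne carbon. C5-N4 and C7-C9 are each drawn as triple bonds in the reactants; in the product, each remains as a ring bond between the same two atoms. Two bonds form, and none breaks outright. No atom leaves, so the product holds every atom of the two reactants.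

The product is the isothiazole `C[c:7]1[cH:9][s:6][n:4][c:5]1-c1ccc(Cl)cc1`. Its new ring is five-membered, with one sulfur, one nitrogen and three carbons. Going round it: S6, N4, C5, C7, C9, then back to S6. The chlorophenyl group stays on C5, the ring carbon bonded to N4. The methyl group stays on C7, between C5 and C9. The hydrogen stays on C9, the ring carbon bonded to S6. The chlorophenyl and methyl groups therefore end up on neighbouring ring carbons, and the product is drawn with no formal charges.

A card of this reaction's class is counted over 59 reactions that we have computed ourselves, each with a path that joins its two ends; each is, as drawn, a 1,3-dipolar cycloaddition of a nitrile sulfide to an alkyne; all of them vary in the group on the nitrile sulfide's carbon and in the group on the triple bond. Energies are electronic energies at ωB97M-V/def2-TZVP//B3LYP-D3(BJ)/def2-SVP in the gas phase; a barrier counts from the separated molecules. The card's median barrier is 6.8 kcal/mol, and eight of ten of its barriers lie between 5.0 kcal/mol and 13.3 kcal/mol. The card's test on itself: each member is left out in turn and given the median of the others; the mean absolute error is 3.2 kcal/mol, and 37% of the estimates lie within two kcal/mol. For this reaction the estimate, the median of the other members, is 6.8 kcal/mol. Calculated, the barrier is 13.3 kcal/mol. This barrier lies at the upper edge of the span in which eight of ten of the card's barriers lie. The estimate missed by 6.5 kcal/mol, too low; that is larger than the card's mean error of 3.2 kcal/mol. At the saddle point, C5-C7 measures 2.31 Å to 2.45 Å in eight of ten of the card's reactions, 2.40 Å by the card's estimate and 2.32 Å in the calculation; S6-C9 measures 2.55 Å to 2.75 Å in eight of ten of the card's reactions, 2.65 Å by the card's estimate and 2.65 Å in the calculation. The saddle point is early, judged by how far the bond changes have come.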